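Begin at the reactant end of the path, before any bond has started to change. What do you have in front of you? Two separate molecules, and here is the whole change as drawn: `[CH2:5]=[S+:1][O-:7].CC(=O)c1ccc([C:9]#[CH:8])cc1>>CC(=O)c1ccc([C:9]2=[CH:8][CH2:5][S:1][O:7]2)cc1`. The step drawn here, read from left to right, is a 1,3-dipolar cycloaddition of a sulfine (a thiocarbonyl oxide) to an alkyne.

Take the left-hand partner, `[CH2:5]=[S+:1][O-:7]`. It is a chain of three atoms: the methylene end C5, double-bonded to S1, and S1 singly bonded to O7. S1 bears a positive formal charge and O7 a negative one. C5 carries two hydrogens, and neither S1 nor O7 has any further substituent.

Now the other partner, `CC(=O)c1ccc([C:9]#[CH:8])cc1`. Its reacting atoms are the two carbons of the triple bond. C8 is the terminal carbon and carries one hydrogen. C9 is the inner carbon and bears a benzene ring. That ring has an acetyl group para to the ring carbon joined to C9. So the two ends of the triple bond differ: a hydrogen on C8, the aryl group on C9.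

Which atoms meet? Read the right-hand side, `CC(=O)c1ccc([C:9]2=[CH:8][CH2:5][S:1][O:7]2)cc1`. The methylene carbon C5 is now joined to the terminal carbon C8, and the oxygen O7 is now joined to the aryl-bearing carbon C9. Two bonds form, then: C5-C8 forms, and O7-C9 forms.

Does any bond break? Look along the old chain and you will see that every atom joined on the left is still joined on the right. C5-S1 drops to a single bond. C8-C9 drops to a double bond. The formal charges on S1 and O7 are gone from the drawn product.

Walk around the new connections: from S1 to O7, on to C9, on to C8, on to C5, and back to S1. A ring closes through those atoms. C5 keeps its two hydrogens, C8 keeps its hydrogen, and C9 keeps the aryl group with its acetyl group.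

On the path between the two ends lies the saddle point, and there the reacting atoms form a ring of five atoms. How far along the path does it lie, and where does that stand among steps of this class?

At B3LYP-D3(BJ)/def2-SVP in the gas phase: electronic energies, counted from the complex of the two partners; a bond's progress is the share made of its change in Wiberg bond order between the path's two ends. The step has a barrier of 15.7 kcal/mol and a reaction energy of -60.4 kcal/mol. At the saddle point C5-C8 measures 2.06 Å (bond order 0.41) and O7-C9 measures 2.67 Å (bond order 0.15). There the two forming bonds have come 27% of their way on the mean; in its class, 405 steps computed alike, the median is 30% and eight of ten lie between 28% and 31%: this step lies at the lower edge of that span, within a point of its end. These steps split at their median reaction energy, -57.5 kcal/mol: the more downhill half has its saddle points at a median of 29%, the other half at 30%: within a point of each other: in this class the two halves do not part; this step is of the more downhill half. Beside two other classes computed alike, from the most downhill on, each with its median reaction energy and the median of how far the bonds have come at its saddle points: this step's class, 405 steps: -57.5 kcal/mol, 30%; a propargyl Claisen-type [3,3]-sigmatropic rearrangement to an allene, 120 steps: -24.9 kcal/mol, 38%; a loss of dihydrogen from a five-membered ring (a 1,4-elimination across the ring), 128 steps: +10.1 kcal/mol, 47%. Within 2 points of the median of this step's class: there lie eight of ten or more of its steps, and so much a next step of the class has to allow for. A basis as small as def2-SVP describes oxidised sulfur poorly. On the same geometries the more reliable ωB97M-V/def2-TZVP gives this step a barrier of 23.7 kcal/mol and a reaction energy of -50.0 kcal/mol. At ωB97M-V/def2-TZVP the median reaction energy for this step's class would be about -50 kcal/mol in place of -57.5 kcal/mol.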